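In `C[C@]1(S(C)(=O)=O)C[C@H:5]2[CH:1]=[N:8][C@@H:4]1[N:9]=[N:2]2>>C[C@]1(S(C)(=O)=O)C[CH:5]=[CH:1][N:8]=[CH:4]1.[N:2]#[N:9]` the bonds that have to break are C5-N2 and N9-C4. The step forms no new bond between atoms that were apart, and the remaining work is a change of bond order. C5-C1 rises to a double bond, C4-N8 rises to a double bond, N8-C1 drops to a single bond, and N2-N9 ends as the triple bond of dinitrogen. The step drawn here, read from left to right, is a retro-Diels-Alder loss of dinitrogen from the bicyclic adduct of an azine and an alkene. The ring left behind has six atoms: C5, C1, N8, C4, the carbon bearing the methyl and methylsulfonyl groups, and the methylene carbon.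

The saddle point and the minima on both sides were optimised at B3LYP-D3(BJ)/def2-SVP, and every other level below is a single point on those geometries. Three questions are open. How high is the barrier to this loss of dinitrogen? What is the energy of the products against the reactant? How much does each answer differ from level to level?

The level is B3LYP-D3(BJ)/def2-SVP in the gas phase and the energies are given in electronic energy, unless something else is named; a barrier is counted from the reactant at its lowest located minimum. The calculation arrives at a 6.9 kcal/mol barrier in electronic energy above the reactant at its lowest located minimum at B3LYP-D3(BJ)/def2-SVP in the gas phase. For the step as a whole it finds a reaction energy in electronic energy between the separate, relaxed molecules of the two sides at B3LYP-D3(BJ)/def2-SVP in the gas phase that comes to -32.4 kcal/mol.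

Take the basis set next, with the functional of the geometry's own level kept: the step now shows a 4.9 kcal/mol barrier in electronic energy above the reactant at its lowest located minimum at B3LYP-D3(BJ)/def2-TZVP//B3LYP-D3(BJ)/def2-SVP in the gas phase. Set against B3LYP-D3(BJ)/def2-SVP, B3LYP-D3(BJ)/def2-TZVP//B3LYP-D3(BJ)/def2-SVP lowers the barrier, counted from the reactant at its lowest located minimum, by 2.0 kcal/mol, both in electronic energy in the gas phase. For the reaction as a whole there is a reaction energy in electronic energy between the separate, relaxed molecules of the two sides at B3LYP-D3(BJ)/def2-TZVP//B3LYP-D3(BJ)/def2-SVP in the gas phase that comes to -39.0 kcal/mol.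

Another functional on that same basis set returns an 8.1 kcal/mol barrier in electronic energy above the reactant at its lowest located minimum at M06-2X/def2-TZVP//B3LYP-D3(BJ)/def2-SVP in the gas phase. Set against B3LYP-D3(BJ)/def2-SVP, M06-2X/def2-TZVP//B3LYP-D3(BJ)/def2-SVP raises the barrier, counted from the reactant at its lowest located minimum, by 1.2 kcal/mol, both in electronic energy in the gas phase. Across the step stands a reaction energy in electronic energy between the separate, relaxed molecules of the two sides at M06-2X/def2-TZVP//B3LYP-D3(BJ)/def2-SVP in the gas phase that comes to -38.0 kcal/mol.

A third functional, on the basis set of the geometry's own level, gives the saddle point a 10.2 kcal/mol barrier in electronic energy above the reactant at its lowest located minimum at PBE0-D3(BJ)/def2-SVP//B3LYP-D3(BJ)/def2-SVP in the gas phase. Set against B3LYP-D3(BJ)/def2-SVP, PBE0-D3(BJ)/def2-SVP//B3LYP-D3(BJ)/def2-SVP raises the barrier, counted from the reactant at its lowest located minimum, by 3.3 kcal/mol, both in electronic energy in the gas phase. The two sides of the step are separated by a reaction energy in electronic energy between the separate, relaxed molecules of the two sides at PBE0-D3(BJ)/def2-SVP//B3LYP-D3(BJ)/def2-SVP in the gas phase that comes to -24.2 kcal/mol.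

A fourth functional, with a basis set of its own, closes the series and shows a 10.0 kcal/mol barrier in electronic energy above the reactant at its lowest located minimum at ωB97X-D/6-311+G(d,p)//B3LYP-D3(BJ)/def2-SVP in the gas phase. For the whole reaction there is a reaction energy in electronic energy between the separate, relaxed molecules of the two sides at ωB97X-D/6-311+G(d,p)//B3LYP-D3(BJ)/def2-SVP in the gas phase that comes to -34.9 kcal/mol. Set against B3LYP-D3(BJ)/def2-SVP, ωB97X-D/6-311+G(d,p)//B3LYP-D3(BJ)/def2-SVP raises the barrier, counted from the reactant at its lowest located minimum, by 3.1 kcal/mol, both in electronic energy in the gas phase.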